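`FC(F)(F)[C:4]([CH:7]=[CH2:9])=[CH2:2].O=C1OC[CH:5]=[CH:1]1`

The bonds change in a ring of six atoms: C9, C7, C4, C2, C5 and C1. The step that closes this ring is `FC(F)(F)[C:4]([CH:7]=[CH2:9])=[CH2:2].O=C1OC[CH:5]=[CH:1]1>>O=C1OC[C@@H:5]2[CH2:2][C:4](C(F)(F)F)=[CH:7][CH2:9][C@H:1]12`.

The step drawn here, read from left to right, is a Diels-Alder reaction.

Which molecules stand on the left? One is the open-chain diene `[CH2:9]=[CH:7][C:4](=[CH2:2])C(F)(F)F`, whose two double bonds are C4-C2 and C9-C7, joined through the single bond C7-C4. The other is `O=C1[CH:1]=[CH:5]CO1`, a lactone with a ring of five atoms, and its carbon-carbon double bond is C1-C5.

What stands on the right? A single molecule, `O=C1OC[C@@H:5]2[CH2:2][C:4](C(F)(F)F)=[CH:7][CH2:9][C@H:1]12`, in which a new six-membered carbon ring is fused to the lactone ring. The two rings share C1-C5.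

Which bonds are new? Two bonds form, C9-C1 and C2-C5. Each joins an end of the diene to a carbon of the lactone.

Which bonds are gone? No connection between two atoms breaks. C4-C2, C9-C7 and C1-C5 each drop to a single bond, and C7-C4 rises to a double bond.

What sits at the reacting atoms? C4 carries the trifluoromethyl group, C7 one hydrogen, and C2 and C9 are methylene ends. C1 and C5 each carry one hydrogen. The carbonyl carbon of the lactone is attached at C1, and the ring's methylene carbon at C5.

Both reaction energies are differences between the separate, relaxed molecules of the two sides, product side less reactant side; energies, geometries and harmonic frequencies alike come from B3LYP-D3(BJ)/def2-SVP, gas phase; throughout this class two molecules become one. The electronic reaction energy of this step, -47.5 kcal/mol, becomes -42.2 kcal/mol with zero-point energy: the correction amounts to +5.3 kcal/mol. The correction is a change in zero-point energy, the energy that every vibration keeps even at absolute zero: one molecule made from two has more vibrations than the two had together. For the 22,029 computed steps of whatever class in which two molecules become one, the largest with 28 non-hydrogen atoms, the median correction is +4.5 kcal/mol, four in five from +3.4 kcal/mol to +5.6 kcal/mol; for a step whose class is not counted, that gives: electronic reaction energy plus 4.5 kcal/mol, margin 1.1 kcal/mol. That margin comes from the classes counted, most of them cycloadditions, and holds less often outside them. In this class by itself 4,083 steps are counted: a median correction of +5.1 kcal/mol, with four in five from +3.6 kcal/mol to +5.6 kcal/mol; the step told here stands inside that range. For a further step of the class: add 5.1 kcal/mol to its electronic reaction energy to obtain the one with zero-point energy; margin 1.5 kcal/mol, that range's farthest reach from its median; the two margins come from how far the corrections scatter; the error of the level itself is in neither. Worked on this step, the rule by the count of molecules gives -43.0 kcal/mol; computed: -42.2 kcal/mol; 0.8 kcal/mol apart, inside the count's margin of 1.1 kcal/mol. The class's rule yields -47.5 kcal/mol plus 5.1 kcal/mol, that is -42.4 kcal/mol, and leaves 0.2 kcal/mol to the computed -42.2 kcal/mol: inside the class's margin of 1.5 kcal/mol; on this step the class's rule is the closer of the two.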